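The case begins with `[H]/N=[C:7]([O:5]C)/[C:1](O)=[CH:6]\C`. As drawn, C7 carries an imine nitrogen with its hydrogen, the methoxy oxygen O5, and the neighbouring carbon C1. C1 bears a hydroxyl group and is joined by a double bond to C6, which holds one hydrogen and a methyl group. The product is `C[O:5][CH:6](C)[C:1](O)=[C:7]=N`. In it O5, still carrying its methyl group, sits on C6, and C7 stands between C1 and the nitrogen with a double bond drawn to each side. Read off the two drawings, C6-O5 forms and C7-O5 breaks. C1-C6 drops to a single bond, and C7-C1 rises to a double bond. O5, C7, C1 and C6 are the reacting atoms, and at the transition state they close a ring of four atoms. No second molecule takes part.

What would one expect from these structures alone? The forecaster reasoned that O5 has to bridge C7 and C6 while the pi electrons reorganise all at once, and it therefore expected a path in a single stage. The forecaster judged the cumulated product to be less stable than the conjugated reactant, so the transition state should lie late. Loss of the old bond to O5 was expected to run ahead of the making of the new one, because the forecaster thought C7 would profit from its growing cumulene character as soon as the oxygen leaves. C6, the forecaster argued, would become a good acceptor only once the pi system had been pushed toward it, but this is mistaken: C6 becomes a better acceptor as the pi electrons are drawn away from it. A lone pair on O5 and the hydroxyl group on C1 were expected to ease the passage somewhat, and the forecaster guessed a barrier on that footing.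

Before the path is followed, two conventions need stating. For what comes next, energies are given in electronic energy at B3LYP-D3(BJ)/def2-SVP in the gas phase, unless something else is named, and a barrier is counted from the minimum at the reactant end of the path. For the bonding, the bond orders are of Wiberg's kind, in the IAO basis and the charges are IAO charges.

The place to look at the reactant end of the path is the pair of contacts that O5 makes with its two carbon partners: at 1% of the stretch of the path in which the bonds change the electronic energy at B3LYP-D3(BJ)/def2-SVP in the gas phase is 38.7 kcal/mol above the minimum at the reactant end of the path, with C6-O5 at 2.36 Å (bond order 0.02), C7-O5 at 1.40 Å (0.98).

The next question is how high the top of the profile stands. The path's own level yields a barrier of 82.2 kcal/mol in electronic energy above the minimum at the reactant end of the path at B3LYP-D3(BJ)/def2-SVP in the gas phase. A single-point evaluation on the same geometry returns a barrier of 83.8 kcal/mol in electronic energy above the minimum at the reactant end of the path at ωB97M-V/def2-TZVP//B3LYP-D3(BJ)/def2-SVP in the gas phase. On the height, the blind forecast of 45.0 kcal/mol for the barrier in electronic energy above the minimum at the reactant end of the path at B3LYP-D3(BJ)/def2-SVP in the gas phase lies 37.2 kcal/mol under the calculated value.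

Where along the bond changes does this summit fall? Here the transition state comes at 49% of the stretch of the path in which the bonds change. As to its position, the blind forecast that the transition state would be late does not hold: judged by how far the bond changes have come, the transition state is central.

Beyond the summit the same two contacts of O5 are again what to inspect, now on the product side: at 77% of the stretch of the path in which the bonds change the electronic energy at B3LYP-D3(BJ)/def2-SVP in the gas phase is 64.3 kcal/mol above the minimum at the reactant end of the path, with C6-O5 at 1.57 Å (bond order 0.83), C7-O5 at 1.97 Å (0.20).

Two questions about the course of the path remain, namely how many stages it has and in what sequence the two bonds to O5 change. The blind forecast that the path would run in one stage holds: along the path the bonds change in one stage. For the sequence, the calculation locates each bond's midpoint: C7-O5 is half changed at 48% of the stretch of the path in which the bonds change, and C6-O5 is half changed at 49% of that stretch. Regarding that sequence, the blind forecast that C7-O5 would change before C6-O5 along the path stays open: the calculation does not settle it.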